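How does this ring give up two hydrogens, and how high is the climb?

Let us start with the drawing: `CC(C)[C:1]1=[C:9](C)[CH2:6]S[CH2:5]1>>CC(C)[c:1]1[c:9](C)[cH:6]s[cH:5]1.[H][H]`. The ring has five atoms, one of them sulfur. C1 carries an isopropyl group and C9 carries a methyl group, and these two carbons share the ring double bond. C5 and C6 are the two ring carbons joined to sulfur, and each of them carries two hydrogens. H5 on C5 and H6 on C6 are the two that leave. The C6-H6 bond and the H5-C5 bond break, and H5-H6 forms as a new bond. On the right, C5 and C6 each keep one hydrogen, and H5 and H6 stand bonded to each other as dihydrogen.

The step drawn here, read from left to right, is a loss of dihydrogen from a five-membered ring (a 1,4-elimination across the ring).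

What should one expect from these structures? The forecaster reasoned that the barrier would come from two strong carbon-hydrogen bonds breaking while H5-H6 forms across a cramped ring. It thought the stabilisation of the new ring would be only partly felt at the transition state. The forecaster judged that the methyl and isopropyl groups would not set C5 apart from C6. Both carbon-hydrogen bonds should therefore stretch to the same extent. The transition state was thought to be central. The path should run in a single stage through one transition state with no hidden intermediate.

Now to the calculation. The level is B3LYP-D3(BJ)/def2-SVP in the gas phase, the energies are given in electronic energy and a barrier is counted from the minimum at the reactant end of the path, unless something else is named. The charges are IAO charges and the bond orders are of Wiberg's kind, in the IAO basis.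

Look at H5, H6 and the two carbons that hold them. 7% into the stretch of the path in which the bonds change, the electronic energy at B3LYP-D3(BJ)/def2-SVP in the gas phase stands at 35.2 kcal/mol above the minimum at the reactant end of the path; H5-H6 is 1.52 Å long (bond order 0.06), H5-C5 is 1.24 Å long (0.85), C6-H6 is 1.23 Å long (0.85).

Where does the transition state lie? The transition state lies at 36% of the stretch of the path in which the bonds change. The blind forecast that the transition state would be central holds: judged by how far the bond changes have come at the transition state, 49% on average (under 40% early, over 60% late), the transition state is central; the per cent of the stretch says where it lies on the way, which is another measure.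

At that point, look again at H5-H6, H5-C5 and C6-H6. 36% into the stretch of the path in which the bonds change, the electronic energy at B3LYP-D3(BJ)/def2-SVP in the gas phase stands at 60.1 kcal/mol above the minimum at the reactant end of the path; H5-H6 is 1.04 Å long (bond order 0.44), H5-C5 is 1.54 Å long (0.45), C6-H6 is 1.54 Å long (0.45).

At 36% of that stretch the path is not yet at its end: the energy there lies 45.7 kcal/mol above the minimum at the product end of the path. The step has a reaction energy of 14.4 kcal/mol in electronic energy between the minima at the two ends of the path at B3LYP-D3(BJ)/def2-SVP in the gas phase.

How high is the saddle point? The calculation gives a barrier of 63.3 kcal/mol in electronic energy above the minimum at the reactant end of the path at ωB97M-V/def2-TZVP//B3LYP-D3(BJ)/def2-SVP in the gas phase, beside a barrier of 60.1 kcal/mol in electronic energy above the minimum at the reactant end of the path at B3LYP-D3(BJ)/def2-SVP in the gas phase. The blind forecast of 47.0 kcal/mol for the barrier in electronic energy above the minimum at the reactant end of the path at B3LYP-D3(BJ)/def2-SVP in the gas phase turned out 13.1 kcal/mol too low.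

Do C6-H6 and H5-C5 change together or one after the other? The blind forecast that the two bonds would change together along the path holds: along the path C6-H6 and H5-C5 change together. At the transition state, C6-H6 and H5-C5 are about equally far along.

As to the shape of the path, the blind forecast that the path would run in one stage holds: the path has a single stage.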